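`C[C@H:6]1[CH:7]=[C:4](F)[CH2:1][S:8]1(=O)=O>>C/[CH:6]=[CH:7]\[C:4](F)=[CH2:1].O=[S:8]=O`

`C[C@@H:6]1[CH:7]=[C:4](c2ccc(C#N)cc2)[CH2:1][S:8]1(=O)=O>>C/[CH:6]=[CH:7]\[C:4](c1ccc(C#N)cc1)=[CH2:1].O=[S:8]=O`

One class holds both reactions shown: taken from left to right as drawn, either one is a cheletropic loss of sulfur dioxide from a 3-sulfolene to a diene.

In both reactions the same five atoms make up the ring on the left-hand side: S8, C1, C4, C7 and C6, with S8 bonded to C1 and to C6 and carrying two oxygen atoms, C6 carrying a methyl group, and a double bond drawn between C7 and C4. The right-hand side of each reaction holds two separate molecules: sulfur dioxide, which is S8 with its two oxygen atoms, and an open chain of four carbon atoms running C6, C7, C4, C1. The bonds C6-S8 and C1-S8 are gone on that side, so the ring is open. C6-C7 rises to a double bond, C4-C1 rises to a double bond, and C7-C4 drops to a single bond. The one group that is changed is the group on C4: a fluorine atom in the fluoro member, a 4-cyanophenyl group in the 4-cyanophenyl member. On the left-hand side this group stands on a ring carbon of the double bond, next to C1 and C7. On the right-hand side it stands on the same atom, now an inner carbon of the chain. C4 is thus itself an atom whose bonds change, as C7-C4 and C4-C1 both end on it.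

What is compared throughout is the reaction energy at B3LYP-D3(BJ)/def2-SVP in the gas phase; structures are not part of the comparison: reactants and products are those of B3LYP-D3(BJ)/def2-SVP, and so are the harmonic frequencies; both reaction energies are defined alike: the difference between the separate, relaxed molecules of the two sides, with the left-hand side subtracted; reaction energies are ranked with their signs, the more negative being the lower, and not ranked at 1.0 kcal/mol or less apart; free energy is meant at 298.15 K, with each molecule as an ideal gas at 1 atm; both reactions split one molecule into two; the entropy gained with the new free motion enters only the free energy, with a minus sign.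

The fluoro member has a reaction energy of 5.5 kcal/mol in electronic energy, the 4-cyanophenyl member one of 11.5 kcal/mol, so that the fluoro member lies 6.0 kcal/mol lower.

In free energy the reaction energy of the fluoro member is -11.5 kcal/mol and that of the 4-cyanophenyl member -4.9 kcal/mol; the fluoro member's reaction energy is the lower of the two, by 6.6 kcal/mol.

The difference, the 4-cyanophenyl member's reaction energy less the fluoro member's, is what a formal exchange would cost or give: the 4-cyanophenyl member's reaction forwards together with the fluoro member's backwards.

As the kind of energy changes, the fluoro member's reaction energy shifts by -17.0 kcal/mol, the 4-cyanophenyl member's by -16.4 kcal/mol: the difference goes from +6.0 kcal/mol to +6.6 kcal/mol, a change of 0.6 kcal/mol.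

In this class, where 365 pairs of 285 reactions are counted, a pair's difference changes by a median of 0.4 kcal/mol, against 16.4 kcal/mol for a reaction energy alone, both as sizes; in eight pairs out of ten the change is 0.8 kcal/mol or less; ranking is possible in electronic energy for 269 pairs: in free energy the ranking comes out the same in 248, opposite in none, too close to call in 21; this pair is part of that count.

In the case of one more pair from this class, take the difference in free energy to be its value in electronic energy: within 0.8 kcal/mol of that value eight times out of ten; in 248 of the 269 ranked pairs the lower member stays the same; single reaction energies are shifted at least twice as much, 16.4 kcal/mol against 0.4 kcal/mol in the median; the 0.8 kcal/mol reflects how the differences scatter, not how accurate the harmonic treatment is.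

The rule, applied to this pair, misses by 0.6 kcal/mol, within the 0.8 kcal/mol allowed; and the fluoro member keeps the lower reaction energy from electronic energy to free energy.

How often such an estimate holds was counted on some computed cases of the class; for further cases it may hold less often.

The electronic reaction energies are better taken from ωB97M-V/def2-TZVP, which on the same geometries gives +15.7 kcal/mol for the fluoro member and +19.6 kcal/mol for the 4-cyanophenyl member. In free energy that makes +3.2 kcal/mol for the 4-cyanophenyl member, which is uphill, not downhill.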